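In `C[N+:6](C)([O-:8])[CH2:5][C:9]#[C:1]C1OCCO1>>C[N:6](C)[O:8][C:1](C1OCCO1)=[C:9]=[CH2:5]`, N6 carries a formal positive charge and bears two methyl groups, the negatively charged oxygen O8 and the methylene carbon C5. The step drawn here, read from left to right, is a [2,3] shift of propargylamine N-oxides to O-allenyl hydroxylamines. C5 is joined to C9, and C9 is triple-bonded to C1; neither alkyne carbon bears a hydrogen. C1 carries a five-membered cyclic acetal, attached through the ring carbon that lies between the two ring oxygens and bears one hydrogen. Across the step, the new C1-O8 bond forms and the C5-N6 bond breaks. C9-C5 rises to a double bond, and C1-C9, a triple bond in the reactant, is a double bond in the product. C9 stands between these two double bonds in an allene whose terminal carbon is C5, a methylene end. At the other end of the allene, C1 bears O8 and the acetal carbon. O8 links C1 to N6, and neither atom has a formal charge in the product. Every barrier is taken from the reactant at its lowest located minimum; nothing was optimised in a solvent model: the gas-phase geometries are kept, and the energy in such a model is computed on them as they are; the level is B3LYP-D3(BJ)/def2-SVP throughout, and the kind of energy is electronic. For this step the calculation gives a barrier of 15.3 kcal/mol in a conductor-like polarizable continuum model of acetonitrile and of 13.9 kcal/mol in the SMD (solvation model based on density) continuum model of acetonitrile, and the shift is -1.4 kcal/mol. Across the 36 steps counted in this class, the shift of the barrier has -1.1 kcal/mol as its median and -1.7 kcal/mol to -0.8 kcal/mol as the span of eight in ten; this step, itself counted, lies within that span. If a further step of this class is in question, its barrier in the conductor-like model of acetonitrile less 1.1 kcal/mol stands for the one in the SMD model of acetonitrile, the margin being 0.6 kcal/mol (so far does the span reach from its median); what the margin covers is the shift's spread among the counted steps, not a model's error; with 0.6 kcal/mol of margin on 1.1 kcal/mol, eight cases of ten share the sign of the shift, while its size runs from -1.7 kcal/mol to -0.8 kcal/mol: which way is settled, how far is not. Carried out on this step, the rule gives 15.3 kcal/mol less 1.1 kcal/mol, that is 14.2 kcal/mol, beside 13.9 kcal/mol computed in the SMD model of acetonitrile, a distance of 0.3 kcal/mol, inside the margin; with nothing taken off the gap would be 1.4 kcal/mol. On the same geometries the more reliable ωB97M-V/def2-TZVP puts this step's gas-phase barrier 9.3 kcal/mol higher than B3LYP-D3(BJ)/def2-SVP does.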